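`N[CH:1]1[CH2:2][O:6][CH:5]1O`

An amino group on C1, a hydroxyl group on C5, and a methylene group at C2 bonded to the ring oxygen O6: that is what you can read off the drawing, `N[CH:1]1[CH2:2][O:6][CH:5]1O>>O[CH:5]=[O:6].N[CH:1]=[CH2:2]`. The bonds that change in this step: a carbon-carbon bond breaks, a carbon-oxygen bond breaks, a carbon-carbon single bond becomes a double bond and a carbon-oxygen single bond becomes a double bond; the members of its class, steps that start from one molecule, drawn from two public data sets and recomputed here, share this pattern. Of a structure only the changing bonds, and which of them have an atom in common, decide on membership; 9 non-hydrogen atoms is the largest member's size. What is the reactant, `N[CH:1]1[CH2:2][O:6][CH:5]1O`? It is an oxetane, a saturated four-membered ring that runs C1, C2, O6, C5 and back to C1, and C1 and C5 each carry one hydrogen as well as their group. Which ring bonds go? C1-C5 breaks and C2-O6 breaks; these two bonds have no atom in common, so the ring comes apart into two fragments. What happens to the bonds that remain between those atoms? C1-C2 rises to a double bond, and C5-O6 rises to a double bond. And what do you have at the end? One product is vinylamine, `[CH2:2]=[CH:1]N`, with its new double bond between C2, now a methylene end, and C1, which bears the amino group and one hydrogen. The other is formic acid, `[O:6]=[CH:5]O`, in which C5 bears the new doubly bonded oxygen O6, the hydroxyl group and one hydrogen. Geometries from B3LYP-D3(BJ)/def2-SVP; on them electronic energies in the gas phase, barriers from the minimum at the reactant end of the path. At B3LYP-D3(BJ)/def2-SVP this step's barrier is 52.1 kcal/mol, at ωB97M-V/def2-TZVP 53.8 kcal/mol: a move by +1.7 kcal/mol. That move has a median of +3.8 kcal/mol in its class (99 steps computed alike) and runs from +1.7 kcal/mol to +5.4 kcal/mol in eight of ten: this step lies at the lower edge of that span. The rule to carry over to a next step of this class computed alike: barrier at B3LYP-D3(BJ)/def2-SVP plus the class's median gives the barrier at ωB97M-V/def2-TZVP, within 2.1 kcal/mol for eight of ten or more of the steps counted. This step's own barriers, 52.1 kcal/mol at B3LYP-D3(BJ)/def2-SVP and 53.8 kcal/mol at ωB97M-V/def2-TZVP, differ by 1.7 kcal/mol; with the median added the sum reads 55.9 kcal/mol and misses by 2.1 kcal/mol: within the allowance; on this step the median added makes the miss larger, not smaller. This step belongs to the 99 steps counted.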